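`CC(=O)/[CH:2]=[N+:7](/C)[O-:5].CO[C:8]#[C:6]C`

Two bonds have to be made in this case, C2-C6 and O5-C8, and none is broken outright. The partners are `CC(=O)/[CH:2]=[N+:7](/C)[O-:5]`, in which C2 is doubly bonded to the positively charged N7 and N7 carries the negatively charged O5, and `CO[C:8]#[C:6]C`, in which C6 and C8 are joined by a triple bond, C6 bearing a methyl group and C8 a methoxy group. C2 also carries an acetyl group. The product, `CO[C:8]1=[C:6](C)[C@@H:2](C(C)=O)[N:7](C)[O:5]1`, is a ring of five atoms. In the drawn structures C2-N7 drops to a single bond, and the triple bond of the alkyne is drawn as a double bond in the ring. N7-O5 is drawn single on both sides of the arrow, and both formal charges are gone in the product.

The drawings leave several matters open. Does the ring close in a single passage or through an intermediate? Where along the bond changes does the energy reach its maximum? How high is that maximum? How do the two new bonds stand at chosen points of the path?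

On the shape of the path, the calculation finds that the path has a single stage. At the saddle point the reacting atoms form a ring of five atoms, and the carbonyl of the acetyl group is s-trans to the reacting C2-N7 double bond. Two conventions are needed for what comes next. For the electronic descriptors, the charges are IAO charges and the bond orders are of Wiberg's kind, in the IAO basis. For the energies, what follows is electronic energy at B3LYP-D3(BJ)/def2-SVP in the gas phase wherever nothing else is named, with each barrier counted from the complex of the two partners.

The thing to look at on the reactant side of the summit is the pair of contacts between the two molecules, carbon to carbon at one end and oxygen to carbon at the other. In the computed path, 23% into the stretch of the path in which the bonds change, the electronic energy at B3LYP-D3(BJ)/def2-SVP in the gas phase stands at 14.2 kcal/mol above the complex of the two partners; C2-C6 is 2.38 Å long (bond order 0.17), O5-C8 is 2.31 Å long (0.16).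

The next matter is the position of the summit itself. According to the calculation, the transition state comes at 36% of the stretch of the path in which the bonds change, and judged by how far the bond changes have come, the transition state is early. The height of the summit is a barrier in electronic energy above the complex of the two partners at B3LYP-D3(BJ)/def2-SVP in the gas phase that comes to 15.9 kcal/mol. A single-point energy on the same geometries yields a barrier in electronic energy above the complex of the two partners at ωB97M-V/def2-TZVP//B3LYP-D3(BJ)/def2-SVP in the gas phase that comes to 17.5 kcal/mol.

Beyond the summit, the question of how the two new bonds stand is addressed by the position at which each reaches its midpoint. In the bond-order analysis, C2-C6 is half changed at 49% of the stretch of the path in which the bonds change, and O5-C8 is half changed at 57% of that stretch.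

What remains is the product end of the stretch, where the two contacts of the ring and the energy relative to the starting complex are the quantities to inspect. There, 98% into the stretch of the path in which the bonds change, the electronic energy at B3LYP-D3(BJ)/def2-SVP in the gas phase stands at 33.7 kcal/mol below the complex of the two partners; C2-C6 is 1.55 Å long (bond order 0.94), O5-C8 is 1.46 Å long (0.93).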